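`C[C:3]#[N+:8][N-:5]/[CH:7]=[N:6]/c1ccc(C#N)cc1`

What has to happen to C3-N6, C3-N8, C7-N6 and N5-C7 in `C[C:3]#[N+:8][N-:5]/[CH:7]=[N:6]/c1ccc(C#N)cc1>>C[c:3]1[n:8][n:5][cH:7][n:6]1-c1ccc(C#N)cc1`?

The step drawn here, read from left to right, is a ring closure of an N-imidoyl nitrile imine to a 4H-1,2,4-triazole.

What is the molecule on the left? Its reacting atoms form an open chain. C3 carries a methyl group and is triple-bonded to N8. N8, formally positive, is joined to N5, formally negative. N5 is joined to C7, which carries one hydrogen and is double-bonded to N6. N6 carries a phenyl ring with a cyano group para to it.

What is the molecule on the right? It has no formal charges, and next to its benzene ring it holds a five-membered ring of three nitrogens and two carbons. The ring runs C3, N8, N5, C7, N6 and back to C3.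

Which bonds are new, and which are gone? C3-N6 forms and closes the ring. No bond breaks.

What becomes of the bonds already there? In a Kekulé drawing of the product, C3-N8 drops to a double bond, N5-C7 rises to a double bond and C7-N6 drops to a single bond. N6 then bears three single bonds, to C3, C7 and the phenyl ring.

The two levels differ in how the energy is computed, not in the structures: the geometries are those of B3LYP-D3(BJ)/def2-SVP; by reaction energy is meant the difference between the reactant and the product, each at its lowest located minimum; the energies are electronic, in the gas phase. This step's reaction energy reads -45.4 kcal/mol at B3LYP-D3(BJ)/def2-SVP and -44.3 kcal/mol at B3LYP-D3(BJ)/def2-TZVP; the shift is +1.1 kcal/mol. Among the 65 steps counted for this class, shifts run from +1.0 kcal/mol to +2.2 kcal/mol in eight cases of ten, with a median of +1.7 kcal/mol; not among those counted, this step lies inside that span. With a further step of this class in hand, its reaction energy at B3LYP-D3(BJ)/def2-SVP plus 1.7 kcal/mol stands for the one at B3LYP-D3(BJ)/def2-TZVP, with a margin of 0.7 kcal/mol, that span's farthest reach from its median; it is the shift's spread that the margin measures: how near either level comes to the true value is another matter. For this step the rule yields -45.4 kcal/mol plus 1.7 kcal/mol, that is -43.7 kcal/mol; the value computed at B3LYP-D3(BJ)/def2-TZVP is -44.3 kcal/mol; the two values lie 0.6 kcal/mol apart, inside the margin; taken over unchanged, the value at B3LYP-D3(BJ)/def2-SVP would lie 1.1 kcal/mol from the one at B3LYP-D3(BJ)/def2-TZVP. With the geometries unchanged, a better level, ωB97M-V/def2-TZVP, gives this step a reaction energy of -53.2 kcal/mol.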